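Which bonds have to be made and broken in `C/[N:9]=[C:7](\c1cccc([N+](=O)[O-])c1)[O:3][C:4](C)=O>>C[N:9]([C:7](c1cccc([N+](=O)[O-])c1)=[O:3])[C:4](C)=O`? As drawn, from left to right, this step is a Mumm rearrangement. Read it off the labels: N9-C4 forms and O3-C4 breaks.

What do you have in the reactant `C/[N:9]=[C:7](/[O:3][C:4](C)=O)c1cccc([N+](=O)[O-])c1`? Start at C7. This carbon carries three things: an aryl ring, a double bond to N9 and a single bond to O3. The aryl ring is a six-membered benzene ring with a nitro group meta to C7. N9 bears one methyl group beside its double bond to C7. O3 links C7 to C4, and C4 is the carbonyl carbon of an acetyl group: it bears a methyl group and a double bond to its own oxygen, which has no label. Are there formal charges? Only in the nitro group, a plus on its nitrogen and a minus on one of its oxygens, in both molecules. None of its bonds changes.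

What happens to the two bonds at C7? C7-O3 rises to a double bond, and C7-N9 drops to a single bond. And where does C4 go? It leaves O3 and ends on N9, keeping its methyl group and its carbonyl oxygen.

What is new in the product `C[C:4](=O)[N:9](C)[C:7](=[O:3])c1cccc([N+](=O)[O-])c1`? N9 now bears three carbons, namely its methyl carbon, C7 and C4, and it stands between two carbonyl groups. O3 is now the carbonyl oxygen on C7.

The geometries come from B3LYP-D3(BJ)/def2-SVP; the barriers, electronic energies in the gas phase, count from the reactant at its lowest located minimum. From B3LYP-D3(BJ)/def2-SVP to ωB97M-V/def2-TZVP this step's barrier goes from 17.4 kcal/mol to 20.1 kcal/mol: by +2.7 kcal/mol. Among the 52 steps of its class computed alike the median move is +1.9 kcal/mol; between +0.8 kcal/mol and +2.8 kcal/mol lie eight of ten: this step lies inside that span. What to allow for on a next step of this class computed alike: 1.1 kcal/mol around the barrier at B3LYP-D3(BJ)/def2-SVP with the class's median added, as in eight of ten or more of these steps. For this step the sum is 19.3 kcal/mol and the barrier at ωB97M-V/def2-TZVP 20.1 kcal/mol: 0.8 kcal/mol apart, within the allowance; taken as it is, the barrier at B3LYP-D3(BJ)/def2-SVP misses that at ωB97M-V/def2-TZVP by 2.7 kcal/mol; this step is itself among the 52 steps counted.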